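`CO/[CH:5]=[CH:4]/[CH:6]=[CH2:2].O=C1C=CC(=O)[CH:7]=[C:9]1Br>>CO[C@@H:5]1[CH:4]=[CH:6][CH2:2][C@H:7]2C(=O)C=CC(=O)[C@@:9]12Br`

`C/[CH:5]=[CH:4]/[CH:6]=[CH2:2].O=C1C=CC(=O)[CH:7]=[C:9]1Br>>C[C@@H:5]1[CH:4]=[CH:6][CH2:2][C@H:7]2C(=O)C=CC(=O)[C@@:9]12Br`

The two reactions drawn here belong to one class: read from left to right, each is a Diels-Alder reaction.

The single change between the two structures: C5 carries a methoxy group in the methoxy member and a methyl group in the methyl member, and every other atom is drawn alike. Diene part of each member: a four-carbon chain running C2, C6, C4, C5, with double bonds at C2-C6 and C4-C5. C2 is a bare methylene end, and C5 is the end with the group on it. The partner is the same in both: a benzoquinone, a six-membered ring with two carbonyl groups, bromine on C9 and hydrogen on C7. C7-C9 is the ring double bond that reacts.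

Two bonds form, C2-C7 and C5-C9, and nothing breaks outright. C2-C6, C4-C5 and C7-C9 each drop to a single bond, and C6-C4 rises to a double bond. The changed group sits directly on a reacting atom: C5 is a diene end and gains the new bond to C9.

Each product is a fused bicycle. The new six-membered ring runs C2, C6, C4, C5, C9, C7, with its one double bond at C6-C4. It shares C7-C9 with the old quinone ring, which keeps both carbonyl groups and its other double bond. C9 now holds the bromine at the ring fusion, right beside C5 with its group.

Every barrier below is an electronic energy in the gas phase; both members' barriers are counted from the separated molecules; two barriers that lie 1.0 kcal/mol or less apart count as too close to call; no structure is optimised anew for either level: the geometries are those of B3LYP-D3(BJ)/def2-SVP. The members are compared by their exo transition states, and the endo ones are left out.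

For the methoxy member the barrier at B3LYP-D3(BJ)/def2-SVP is 5.8 kcal/mol, for the methyl member it is 6.7 kcal/mol: the two lie 0.9 kcal/mol apart, too close to call.

At ωB97M-V/def2-TZVP the barrier is 13.2 kcal/mol for the methoxy member and 14.5 kcal/mol for the methyl member; between the two lies a gap of 1.3 kcal/mol, the methoxy member being the lower.

Between B3LYP-D3(BJ)/def2-SVP and ωB97M-V/def2-TZVP the two barriers move by +7.4 kcal/mol (the methoxy member) and +7.8 kcal/mol (the methyl member); the methyl member's barrier less the methoxy member's makes a gap of +0.9 kcal/mol before the change and of +1.3 kcal/mol after, a move of 0.4 kcal/mol.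

Over 3,504 counted pairs, made of 3,747 reactions of this class, a gap moves by 0.4 kcal/mol in the median where a barrier moves by 6.8 kcal/mol (sizes alone), and by 0.8 kcal/mol or less in eight pairs of ten; where the gap is called at B3LYP-D3(BJ)/def2-SVP, in 2,050 pairs, the order holds at ωB97M-V/def2-TZVP in 1,708, turns in 3 and is too close to call in 339; this pair is one of those counted.

Turning to a further pair of the class, what the gap is at B3LYP-D3(BJ)/def2-SVP serves as the estimate at ωB97M-V/def2-TZVP, and 0.8 kcal/mol is what eight of ten keep within; the barriers themselves move at least twice as far: 6.8 kcal/mol in the median against 0.4 kcal/mol; these numbers are on the change of level alone, not on how true either level is.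

The gap of this pair moves by 0.4 kcal/mol, which lies within the 0.8 kcal/mol of eight in ten; the order of the two is too close to call at B3LYP-D3(BJ)/def2-SVP and called at ωB97M-V/def2-TZVP, with the methoxy member the lower.

How often such an estimate holds was counted on some computed cases of the class; for further cases it may hold less often.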